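The bonds to make and break come straight from the drawing: `[N-:4]=[N+:8]=[O:7].CCC[C:1]#[C:5]C>>CCC[c:1]1[o:7][n:8][n:4][c:5]1C`. The step drawn here, read from left to right, is a 1,3-dipolar cycloaddition of nitrous oxide to an alkyne. O7-C1 and N4-C5 are the new bonds, and neither side of the drawing loses a bond outright. On the left stand two separate molecules. One is nitrous oxide, `[N-:4]=[N+:8]=[O:7]`, a chain of three atoms with O7 at one end, N4 at the other and N8 in the middle; N4 carries the formal negative charge and N8 the formal positive charge. The other is the alkyne `CCC[C:1]#[C:5]C`, whose triple bond joins C1 and C5. C1 carries a propyl chain and C5 a methyl group. On the right stands one molecule, `CCC[c:1]1[o:7][n:8][n:4][c:5]1C`, a five-membered ring of C1, O7, N8, N4 and C5 with no formal charges. O7-N8, drawn double in nitrous oxide, drops to a single bond in the ring. C1-C5 is drawn triple in the alkyne and stands as a ring bond in the product. Both reaction energies are taken between the separate, relaxed molecules of the two sides, the reactant side's energy being taken off the product side's; throughout this class two molecules become one; the geometries, the harmonic frequencies and the energies all come from one level, B3LYP-D3(BJ)/def2-SVP in the gas phase; 298.15 K, every species an ideal gas at 1 atm. This step has an electronic reaction energy of -45.1 kcal/mol; in free energy it stands at -29.9 kcal/mol: a correction of +15.2 kcal/mol. The entropy term alone comes to +13.1 kcal/mol: the product is one molecule where two moved and turned freely, and that motion is now vibration; beside the entropy term stands +2.1 kcal/mol of zero-point energy and thermal enthalpy. Taking every class together, over 22,021 computed steps in which two molecules become one, none larger than 28 non-hydrogen atoms, the corrections centre on a median of +18.1 kcal/mol, with four in five between +16.1 kcal/mol and +19.7 kcal/mol; so a step of no known class is estimated by its electronic reaction energy plus 18.1 kcal/mol, with 2.0 kcal/mol as the margin. The margin is too narrow for some kinds of joining, though, whose correction is only about 15 kcal/mol. Among 56 counted steps of this class the median correction is +15.6 kcal/mol; +14.5 kcal/mol to +16.6 kcal/mol holds four in five; this step's own correction lies inside that range. On a further step of the class the estimate of the reaction energy in free energy is its electronic reaction energy plus 15.6 kcal/mol, give or take 1.1 kcal/mol (how far that range reaches from its median); neither margin says how accurate a reaction energy is at this level: each measures the spread of the correction. For this step the coarser estimate is -27.0 kcal/mol, the computed value -29.9 kcal/mol: 2.9 kcal/mol away, outside the coarser rule's margin of 2.0 kcal/mol. With the class known, -45.1 kcal/mol plus 15.6 kcal/mol comes to -29.5 kcal/mol, which leaves 0.4 kcal/mol to the computed -29.9 kcal/mol, inside the class's margin of 1.1 kcal/mol; of the two the class's rule lands nearer.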